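Question: for the reaction `C[C:8](=[O:1])[C:6](C)=[CH2:2].C[CH:11]([OH:7])[NH2:10]>>C[CH:11]=[O:7].C[C:8]1([NH2:10])[O:1][C:6]1(C)[CH3:2]`, how high is the barrier, how long are H7-C2 and C11-N10 at the saddle point, and where between the two sides does the transition state stand?

The forecaster could see the drawn structures, the list of bonds that change, the method and the medium. It could see no energy, no length and no bond order. The structures themselves say this. The reactants are `[CH2:2]=[C:6](C)[C:8](C)=[O:1]` and `CC(N)O`. The products are `CC=O` and `CC1(C)OC1(C)N`. In the reactant `C[CH:11]([OH:7])[NH2:10]` the carbon C11 carries both the hydroxyl group, O7 with H7, and the amino nitrogen N10. In the product N10 sits on C8 and the former H7 sits on C2, while O1 bridges C8 and C6 in a three-membered ring. Three bonds form, namely H7-C2, N10-C8 and C6-O1. Two bonds break, namely O7-H7 and C11-N10. The reacting atoms form a ring of eight atoms at the transition state.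

The forecaster expected a high barrier. It reasoned that an amino group leaves poorly and that moving it between two carbons would demand strong stretching of C11-N10. It argued that putting H7 on C2 while O1 attacks C6 should run against the usual polarity of the enone. The forecaster thought that the methyl group on C6 would help somewhat, and that the oxygen lone pair next to C11 would assist the loss of nitrogen. On the geometry, the forecaster pictured the amino transfer as the main feature of the transition state, so it expected C11-N10 to be stretched a long distance. The forecaster reasoned that a cation-like C6 should trigger ring closure by O1, so it expected H7 to sit closer to C2 than to O7. The forecaster assumed an energy cost for the step and strongly stretched breaking bonds, so it expected a late transition state.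

Bond orders (Wiberg, IAO basis) and IAO charges are ours, at B3LYP-D3(BJ)/def2-SVP on the geometries of the RGD1 data set. The saddle point and the energies are that set's own: electronic energies at B3LYP-D3/TZVP in the gas phase, each side as the set optimised it, each molecule on its own. The set assigned the saddle point to this reaction with a trained classifier, and it reports no path followed from it at a DFT level.

The hydrogen transfer comes up for inspection now. The optimised saddle point has H7-C2 measuring 1.28 Å at the transition state and O7-H7 measuring 1.44 Å. On the new bond to carbon, the forecast of 1.25 Å for H7-C2 is 0.03 Å shorter than the calculated value and counts as a hit. The amino transfer is the other matter of geometry. Here the calculation finds C11-N10 measuring 1.99 Å and N10-C8 measuring 1.57 Å. The forecast of 2.30 Å for C11-N10 is 0.31 Å longer than the calculated value. The epoxide closure is described by C6-O1 measuring 2.22 Å and a C6-O1 bond order of 0.26.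

How far has each bond come in bond order? For the two bonds to hydrogen, H7-C2 has made 53% of its change in bond order, and O7-H7 has made 68% of its change in bond order. For the two bonds to nitrogen, N10-C8 has made 75% of its change in bond order, and C11-N10 has made 55% of its change in bond order. For the ring closure, C6-O1 has made 24% of its change in bond order. Over the whole set, the several forming and breaking bonds have made 55% of their change in bond order on average. As to the place of the saddle point between the two sides, the blind forecast that the transition state would be late does not hold: this is a central transition state.

The energies remain. The balance of the step comes out as a 13.5 kcal/mol reaction energy. The way back has a reverse barrier of 48.3 kcal/mol above the separate products. In the forward direction the calculation gives a barrier of 61.8 kcal/mol above the separate reactants. Concerning that height, the blind forecast of 75.0 kcal/mol for the barrier lies 13.2 kcal/mol over the calculated value.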